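Which groups sit at the reacting atoms? In `CS[C:8](=[S:4])[O:2][c:9]1ccccc1OC(C)C>>CS[C:8]([S:4][c:9]1ccccc1OC(C)C)=[O:2]`, C8 on the left bears a methylsulfanyl group, a double bond to S4 and a single bond to O2, and C9 is a benzene ring carbon with an isopropoxy group on one ring neighbour and hydrogen on the other. The step drawn here, read from left to right, is a 1,3 shift of an aryl group from oxygen to sulfur in O-aryl thiono compounds.

What is each molecule? The reactant `CS[C:8](=[S:4])[O:2][c:9]1ccccc1OC(C)C` is a dithiocarbonate in which O2 bridges C8 and the aryl ring, and S4 is a terminal atom, bound to C8 alone. The product `CS[C:8](=[O:2])[S:4][c:9]1ccccc1OC(C)C` is an isomer of it and also a dithiocarbonate: here S4 bridges C8 and the aryl ring, and O2 is the terminal atom.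

Which bonds are new and which are gone? C9-S4 forms and C9-O2 breaks. At C8 the drawing changes too: O2-C8 rises to a double bond and C8-S4 drops to a single bond. Read as a chain, the reactant has S4, C8, O2 and C9 in a row, and the product has O2, C8, S4 and C9.

What does C8 become? On the left it is a thiocarbonyl carbon between O2 and the sulfur of the methylsulfanyl group. On the right it is a carbonyl carbon between S4 and that same sulfur.

Electronic energies in the gas phase are used throughout; by reaction energy is meant the difference between the reactant and the product, each at its lowest located minimum; the geometries come from B3LYP-D3(BJ)/def2-SVP and stay the same at both levels. At M06-2X/def2-TZVP this step's reaction energy is -14.0 kcal/mol; at ωB97M-V/def2-TZVP it is -15.5 kcal/mol: the reaction energy shifts by -1.5 kcal/mol. Among the 253 steps counted for this class, shifts run from -1.5 kcal/mol to -1.1 kcal/mol in eight cases of ten, with a median of -1.2 kcal/mol; this step, one of those counted, lies at the lower end of that span. As to a further step of the class, the estimate of the reaction energy at ωB97M-V/def2-TZVP is the value at M06-2X/def2-TZVP less 1.2 kcal/mol, give or take 0.3 kcal/mol (how far that span reaches from its median); the margin is on the shift between the two levels alone, not on how accurate either level is. For this step the rule yields -14.0 kcal/mol less 1.2 kcal/mol, that is -15.2 kcal/mol; the calculation at ωB97M-V/def2-TZVP has -15.5 kcal/mol; the difference, 0.3 kcal/mol, is inside the margin; without the median shift the two values lie 1.5 kcal/mol apart.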